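I start with what is drawn. The hydrogen member is `O=[CH:9][CH2:1]/[CH:8]=[CH:7]/O`, the amino member `N/[C:8](=[CH:7]\O)[CH2:1][CH:9]=O`. In both, C1 is a methylene carbon that carries the formyl carbon C9 and sits next to C8. C8 is joined by a double bond to C7, and C7 bears a hydroxyl group. The products are `O=[CH:9][C@@H:8]1[C@@H:7](O)[CH2:1]1` and `N[C:8]1([CH:9]=O)[CH:7](O)[CH2:1]1`. I read off the changes. C1-C7 forms. C1-C9 breaks. The formyl carbon ends up on C8, so a three-membered ring of C1, C7 and C8 is drawn in each product. The one change between the members sits on C8 itself, an atom that gains a bond.

What would one say from the structures alone? The forecaster reasoned that the migrating formyl group is electron-poor and that the carbon receiving it should be electron-rich. It reasoned that an amino group on C8 would act as a strong donor beside the hydroxyl group on C7. Positive charge spreading over the enol fragment was expected to be stabilised by the nitrogen lone pair. The forecaster thought the price of building a carbon with four substituents in the small ring would be outweighed. The amino member should therefore come out with the lower barrier, by a limited gap.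

I fix the convention: the level is ωB97M-V/def2-TZVP//B3LYP-D3(BJ)/def2-SVP in the gas phase and the energies are given in electronic energy, unless something else is named; a barrier is counted from the minimum at the reactant end of the path. On the ranking, the blind forecast that the amino member would have the lower barrier holds: the barrier in electronic energy above the minimum at the reactant end of the path at ωB97M-V/def2-TZVP//B3LYP-D3(BJ)/def2-SVP in the gas phase for the amino member, 66.6 kcal/mol, is lower than that for the hydrogen member, 77.4 kcal/mol. As to the size of the difference, the blind forecast of 4.0 kcal/mol for the gap by which the amino member would lie below the other, both barriers taken in electronic energy above the minimum at the reactant end of the path at ωB97M-V/def2-TZVP//B3LYP-D3(BJ)/def2-SVP in the gas phase, came out 6.8 kcal/mol too small. I write the effect down once: the barrier in electronic energy above the minimum at the reactant end of the path at ωB97M-V/def2-TZVP//B3LYP-D3(BJ)/def2-SVP in the gas phase of the amino member lies 10.8 kcal/mol below that of the hydrogen member.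

Now the two transition states. I note the definitions: the bond orders are of Wiberg's kind, in the IAO basis and the charges are IAO charges, at B3LYP-D3(BJ)/def2-SVP. The group stands on C8. I ask about the bond to the formyl carbon: the share of its change in bond order that C9-C8 has made at the transition state of the hydrogen member, 80%, is larger than the share of its change in bond order that C8-C9 has made at the transition state of the amino member, 68%. Next the bond that lets C9 go: the share of its change in bond order that C1-C9 has made at the transition state of the amino member, 8%, is smaller than that at the transition state of the hydrogen member, 35%. Then the ring closure: the share of its change in bond order that C1-C7 has made at the transition state of the hydrogen member, 38%, is smaller than that at the transition state of the amino member, 45%. Within the hydrogen member, C1-C7 and C1-C9 are about equally far along at the transition state of the hydrogen member. Within the amino member, C1-C7 is further along than C1-C9 at the transition state of the amino member. For the place on the path, the transition state is central in both members.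

I move to the charges, beginning at the substituted carbon: the charge on C8 at the transition state of the amino member, 0.06 e, is more positive than that at the transition state of the hydrogen member, -0.20 e. For its neighbour, the charge on C7 at the transition state of the hydrogen member, 0.18 e, is more positive than that at the transition state of the amino member, 0.11 e. For the methylene carbon, the charge on C1 at the transition state of the hydrogen member, -0.29 e, is more negative than that at the transition state of the amino member, -0.24 e. For the migrating carbon, the charge on C9 at the transition state of the hydrogen member, 0.22 e, is more positive than that at the transition state of the amino member, 0.18 e. I also check where each step ends: the reaction energy in electronic energy between the minima at the two ends of the path at ωB97M-V/def2-TZVP//B3LYP-D3(BJ)/def2-SVP in the gas phase for the hydrogen member, 8.5 kcal/mol, is lower than that for the amino member, 13.5 kcal/mol.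

Which charge goes along with the barrier in this pair?

In this pair the lower barrier in electronic energy above the minimum at the reactant end of the path at ωB97M-V/def2-TZVP//B3LYP-D3(BJ)/def2-SVP in the gas phase goes with the less positive charge on C9 at the transition state.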